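How do these two small molecules become one ring, and where on the way does the barrier sit?

Good question, so let us take it slowly and start at the reactant end of the path, with the two partners as drawn: `[CH:3]#[N+:7][CH2-:2].CO[C:8]#[C:4]C>>CO[C:8]1=[C:4](C)[CH2:2][N:7]=[CH:3]1`. The step drawn here, read from left to right, is a 1,3-dipolar cycloaddition of a nitrile ylide to an alkyne.

Look at each partner in turn. The left one, `[CH:3]#[N+:7][CH2-:2]`, is a chain of three heavy atoms running C3, N7, C2. The positive charge is drawn on N7 and the negative charge on C2; C3 carries one hydrogen and C2 carries two. The right one, `C[C:4]#[C:8]OC`, has a triple bond between C8 and C4, with a methoxy group on C8 and a methyl group on C4.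

Now the other side of the arrow. The drawn product, `CO[C:8]1=[C:4](C)[CH2:2][N:7]=[CH:3]1`, holds a five-membered ring. Going round it, you meet C8, C4, C2, N7 and C3. Every heavy atom of the two partners is still there, and the methoxy and methyl groups stay where they were. So the two ends of the chain have met the two ends of the triple bond: two bonds form, C3-C8 and C2-C4. C8-C4 and C3-N7, both triple on the left, are drawn double on the right.

That leaves some open questions. Where on the path does the transition state lie? How high is it? And do C3-C8 and C2-C4 change together or one after the other?

A word on how the numbers are counted. What follows is electronic energy at B3LYP-D3(BJ)/def2-SVP in the gas phase wherever nothing else is named, with each barrier counted from the complex of the two partners. Also, by bond order is meant the Wiberg bond order in the IAO basis, by charge the IAO charge.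

Go now to the saddle point of the path. The transition state lies at 24% of the stretch of the path in which the bonds change. Take the two pairs of carbon atoms that must join and see where they stand at this place: at 24% of the stretch of the path in which the bonds change the electronic energy at B3LYP-D3(BJ)/def2-SVP in the gas phase is 14.0 kcal/mol above the complex of the two partners, with C3-C8 at 2.32 Å (bond order 0.22), C2-C4 at 2.67 Å (0.16). The climb comes out as a barrier of 14.0 kcal/mol in electronic energy above the complex of the two partners at B3LYP-D3(BJ)/def2-SVP in the gas phase. Beside it stands a barrier of 14.6 kcal/mol in electronic energy above the complex of the two partners at ωB97M-V/def2-TZVP//B3LYP-D3(BJ)/def2-SVP in the gas phase. Judged by how far the bond changes have come, the transition state is early.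

What about the two new bonds, compared with each other? C3-C8 and C2-C4 are about equally far along at the transition state. The path runs in one stage. Each new bond can also be followed to the midpoint of its own change. On that measure, C3-C8 reaches half of its change at 45% of the stretch of the path in which the bonds change, and C2-C4 reaches half of its change at 49% of that stretch.

Now go past the saddle point and look once more at the same two pairs of atoms, with the energy beside them. At 73% of the stretch of the path in which the bonds change the electronic energy at B3LYP-D3(BJ)/def2-SVP in the gas phase is 34.7 kcal/mol below the complex of the two partners, with C3-C8 at 1.68 Å (bond order 0.90), C2-C4 at 2.11 Å (0.77). At 73% of that stretch the path is not yet at its end: the energy there lies 57.2 kcal/mol above the minimum at the product end of the path. For the step as a whole, the calculation gives a reaction energy of -91.9 kcal/mol in electronic energy between the minima at the two ends of the path at B3LYP-D3(BJ)/def2-SVP in the gas phase.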